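The bonds to be made and broken are those between the labelled atoms of `F[C:1]([CH:5]=[CH2:6])=[CH2:7].c1ccc([C:3](c2ccccc2)=[S:4])cc1>>F[C:1]1=[CH:5][CH2:6][C:3](c2ccccc2)(c2ccccc2)[S:4][CH2:7]1`. The step drawn here, read from left to right, is a hetero-Diels-Alder reaction of a diene with a thiocarbonyl compound. Two bonds form, C6-C3 and C7-S4, each between an atom of one molecule and an atom of the other, and no pair of atoms bonded on the left comes apart on the right. Three double bonds give way: C3-S4, C1-C7 and C5-C6 each drops to a single bond, while C1-C5 rises to a double bond. On the left, the diene `[CH2:6]=[CH:5][C:1](=[CH2:7])F` is an open chain of four carbons running C7, C1, C5, C6, with C6 and C7 as its two methylene ends. Fluorine sits on C1, next to the methylene end C7. Its partner `[S:4]=[C:3](c1ccccc1)c1ccccc1` is a thiocarbonyl compound whose carbon C3 bears two phenyl groups and whose sulfur S4 bears no substituent. The orientation as drawn places S4 on the methylene end next to the fluorine-bearing carbon, and C3 on the methylene end beyond C5. On the right stands one molecule, `FC1=CCC(c2ccccc2)(c2ccccc2)SC1`, a six-membered ring of five carbons and one sulfur. In this ring fluorine stands on a carbon of the one double bond, and both phenyl groups stand on the ring carbon next to sulfur. A reaction energy here is the product side's energy less the reactant side's, taken between the separate, relaxed molecules of the two sides; throughout this class two molecules become one; the geometries, the harmonic frequencies and the energies all come from one level, B3LYP-D3(BJ)/def2-SVP in the gas phase. For this step the calculation gives a reaction energy of -31.1 kcal/mol in electronic energy and of -27.4 kcal/mol with zero-point energy: its correction is +3.7 kcal/mol. Every vibration keeps some energy even at absolute zero, its zero-point energy, and the correction is the change of that energy; one molecule made from two has more vibrations than the two had together. Over all 30,156 computed steps in which two molecules become one, whatever their class, none larger than 28 non-hydrogen atoms, the corrections have their median at +4.5 kcal/mol; +3.4 kcal/mol to +5.6 kcal/mol holds four in five; so the rule by the count of molecules reads, for a step of no known class: its electronic reaction energy plus 4.5 kcal/mol, with 1.1 kcal/mol as the margin. That count is mostly of cycloadditions, though, and a whole class of any kind can lie outside its margin. Taken by itself, this class has 160 counted steps with a median correction of +3.9 kcal/mol, and +3.1 kcal/mol to +4.7 kcal/mol holds four in five; the step told here stands inside that range. For a further step of the class: add 3.9 kcal/mol to its electronic reaction energy to obtain the one with zero-point energy; margin 0.8 kcal/mol (how far that range reaches from its median: at least four in five of the counted steps stay within that margin); such a margin covers the correction alone and says nothing of how accurate either reaction energy is. For this step the count of molecules alone leads to -26.6 kcal/mol, the calculation to -27.4 kcal/mol: a gap of 0.8 kcal/mol, inside the count's margin of 1.1 kcal/mol. The class's rule yields -31.1 kcal/mol plus 3.9 kcal/mol, that is -27.2 kcal/mol, and leaves 0.2 kcal/mol to the computed -27.4 kcal/mol: inside the class's margin of 0.8 kcal/mol; here the class's rule comes nearer.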